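What becomes of the propyl chain on this nitrogen, and what should I carry over to a further step of the same kind?

Start with the drawing, `C=C(C)[N:3](N)[CH2:6][CH2:2]C>>[H]/[C-:6]=[N+:3](\N)C(=C)C.C[CH3:2]`: N3 carries an amino group, an isopropenyl group and a propyl chain joined to it through C6. In this step a carbon-hydrogen bond forms, a carbon-carbon bond breaks, a carbon-hydrogen bond breaks and a carbon-nitrogen single bond becomes a double bond; the steps of its class, steps that start from one molecule, taken from two public data sets and computed anew, all share this pattern of bonds between the same elements. In the steps of one class the same bonds change and the same ones share an atom; the members have at most 10 non-hydrogen atoms.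

Now take the atoms one at a time. The reactant, `C=C(C)[N:3](N)[CH2:6][CH2:2]C`, is one molecule with two nitrogens bonded to each other. C6 is a methylene carbon: it holds H6 and one other hydrogen, and it is bonded to N3 and to C2. C2 is a methylene carbon too, and it carries the methyl group that ends the chain. The isopropenyl group on N3 has a methyl group and a terminal methylene on its carbon-carbon double bond. Two bonds break, both at C6: C6-C2 and C6-H6. One bond forms, C2-H6, between the two atoms that C6 gives up. At the saddle point the reacting atoms C6, C2 and H6 make a ring of three, and N3 lies outside it. C6-N3 rises to a double bond. The products are two molecules. In `[H]/[C-:6]=[N+:3](\N)C(=C)C`, C6 bears a single hydrogen and a formal negative charge, and N3 bears a formal positive charge. The other product, `C[CH3:2]`, is ethane, with the former H6 on C2.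

Measured from the minimum at the reactant end of the path, the two barriers share one level, B3LYP-D3(BJ)/def2-SVP, which also gave geometries and harmonic frequencies; the gas counts as ideal, 1 atm, 298.15 K; in this class one molecule passes through the saddle point. Three terms lead from the electronic barrier to the free energy of activation: zero-point energy, thermal enthalpy, and minus the temperature times the entropy, each as a change. In free energy the barrier of this step reads 70.2 kcal/mol, in electronic energy 76.4 kcal/mol: they differ by the correction, -6.2 kcal/mol. One molecule keeps its translation and nearly all its rotation: the entropy term alone comes to -1.6 kcal/mol. 89 of this class's steps give a median correction of -5.5 kcal/mol; their middle four fifths span -6.4 kcal/mol to -4.3 kcal/mol; the step told here lies inside that range. The rule to carry over: electronic barrier less 5.5 kcal/mol gives the barrier in free energy, within 1.2 kcal/mol for at least four in five counted steps. What the median correction gives here, 70.9 kcal/mol, misses the computed 70.2 kcal/mol by 0.7 kcal/mol: inside the margin.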